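The bonds at stake lie in a single nickel alkyl: `[Ni:4]([Br:6])(<-[P:5](C)(C)C)[CH2:2][CH2:3]c1c([N+](=O)[O-])cc(-c2nnc(o2)S(CC)(=O)=O)cc1>>[NiH:4]<-1(<-[CH:3](=[CH2:2]1)c1c(cc(cc1)-c1oc(nn1)S(=O)(CC)=O)[N+]([O-])=O)(<-[P:5](C)(C)C)[Br:6]`. By the drawing, Ni4-H3 forms while C3-H3 breaks; C3 joins Ni4 as part of the bound alkene. The step is the loss of a beta hydrogen from a nickel alkyl to the metal. The ligands on Ni4 at the start include trimethylphosphine and bromide, and the alkyl reaches Ni4 through C2, with the chain continuing to C3, a benzylic carbon on a benzene ring. That ring bears a nitro group ortho to C3 and, para to C3, an oxadiazole ring, which in turn holds an ethylsulfonyl group. At the end of the step the metal holds the hydrogen, the bromide, the phosphine and the alkene made from C2 and C3, with the aryl ring still attached to C3. OrbMol v2 (a neural network potential) provided both energies and geometries. At the start H3 and C3 are held by Ni4 in an agostic contact, which the drawing does not show.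

The forecaster saw the structures, the type of step, the method and a remark on the start, but no number. The forecaster read the start as a neutral nickel species in which much of the motion toward the saddle point had already happened, with C3-H3 stretched and the metal already holding H3 at short reach. The bromide was judged a poor competitor for the metal orbital that accepts the hydrogen, and that counted in the step's favour. Only a further shift of H3 onto the metal seemed needed, along with rotation and rehybridisation about C2-C3. The electron-poor aryl group on C3 was thought to make C3-H3 a slightly weaker donor at the start, while turning the emerging alkene into a better acceptor of back-donation from nickel, which helped the product side. The ortho nitro group was taken to add some twist without blocking the step, and the small trimethylphosphine to leave ample room. Hydride formation from an agostic minimum tends to run over a shallow surface, and this led the forecaster to a low barrier and to a saddle point fairly product-like in the metal-hydrogen distance, only slightly looser than a finished hydride.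

At the start C2 stands across Ni4 from P5, at the end the former H3 from Br6, and no rearranged form was calculated. For the hydrogen in transit, Ni4-H3 passes from 1.61 Å in the starting form to 1.44 Å at the top of the barrier and to 1.43 Å in the final form. On the carbon side, in the starting form C3-H3 stands at 1.22 Å, and Ni4-C3 is 2.09 Å in the starting form. No length is given for C3-H3 at the saddle point, where the method is less certain. The alkyl link to the metal gives a further marker: in the starting form Ni4-C2 is 1.88 Å, at the top of the barrier 2.00 Å. Within the chain, C2-C3 stands at 1.40 Å at the top of the barrier, against 1.48 Å in the starting form and 1.37 Å in the final form. Among the ligands, in the starting form Ni4-P5 is 2.23 Å, at the top of the barrier 2.17 Å, in the final form 2.14 Å, while Ni4-Br6 moves from 2.29 Å through 2.34 Å at the top of the barrier to 2.37 Å. Against these distances the forecast can be scored: the guess of 1.47 Å for Ni4-H3 at the saddle point lay 0.03 Å too long.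

OrbMol v2 approximates ωB97M-V/def2-TZVPD, and a small network trained at that level on like steps corrected its electronic energies. All three points were computed with paired spins, as a singlet. The scale is gas-phase electronic energy, from the starting form. The step then takes a climb of 2.0 kcal/mol to the saddle point. The path began from one initial conformer. The verdict on the energy follows: the guess for the barrier, 6.0 kcal/mol, ended up 4.0 kcal/mol too high. The end minus the start is 0.7 kcal/mol, too little to call one the lower. For the reader of this case, one barrier of the step, forward or back, lies near the method's error. Vibration enters as well: zero-point energy is not part of the electronic energies, and a hydrogen moves in this step. With zero-point energy the reverse barrier lies under one kcal/mol. Only this one step of the cycle was computed.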